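Look at the two molecules before you think about any energy. The first, `N#C[C:6]#[N+:2][O-:8]`, is a linear chain of three reacting atoms, C6, N2 and O8, with a formal positive charge on N2, a formal negative charge on O8, and a cyano group attached directly to C6. The second, `O=[N+]([O-])/[CH:4]=[CH:5]/C1CC1`, is an alkene: C4 carries a nitro group, C5 carries a cyclopropyl ring. Which bonds have to be made? C6-C5 forms and O8-C4 forms. The result is the five-membered ring of `N#CC1=NO[C@H]([N+](=O)[O-])[C@H]1C1CC1`, with the nitro group next to the ring oxygen and the cyclopropyl group next to the carbon that bears the cyano group.

How high would you put the climb from the drawings alone? A forecaster who saw only the structures reasoned that additions of this family generally cross low barriers. It thought that the cyano group on one partner and the nitro group on the other would still make a well matched pair (probably a mistake, since two electron-poor partners are usually mismatched), because the nitro group should polarise the alkene strongly. The barrier was therefore expected to be low. For the reaction energy, the forecaster argued that two pi bonds would be traded for two sigma bonds. It reasoned that the new ring should carry essentially no penalty of its own and that the first molecule would shed its unfavourable dipolar character. A strongly exothermic step was expected.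

Now you need a convention. Fix it once: energies are given in electronic energy at ωB97M-V/def2-TZVP//B3LYP-D3(BJ)/def2-SVP in the gas phase, unless something else is named, and a barrier is counted from the separated molecules. In that convention the saddle point has a barrier in electronic energy above the separated molecules at ωB97M-V/def2-TZVP//B3LYP-D3(BJ)/def2-SVP in the gas phase that comes to 14.8 kcal/mol. On the height of the climb, the blind forecast of 8.0 kcal/mol for the barrier in electronic energy above the separated molecules at ωB97M-V/def2-TZVP//B3LYP-D3(BJ)/def2-SVP in the gas phase was 6.8 kcal/mol too low. The product side is described by a reaction energy in electronic energy between the separate, relaxed molecules of the two sides at ωB97M-V/def2-TZVP//B3LYP-D3(BJ)/def2-SVP in the gas phase that comes to -48.9 kcal/mol. The blind forecast of -45.0 kcal/mol for the reaction energy in electronic energy between the separate, relaxed molecules of the two sides at ωB97M-V/def2-TZVP//B3LYP-D3(BJ)/def2-SVP in the gas phase was 3.9 kcal/mol too high.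

Is that one barrier the only number you can quote for this saddle point? Change the level and see: keeping the structures of the saddle point and of the minima on both sides as B3LYP-D3(BJ)/def2-SVP gave them, the barrier in electronic energy above the separated molecules in the gas phase is 11.8 kcal/mol at B3LYP-D3(BJ)/def2-SVP, 17.7 kcal/mol at B3LYP/6-31G(d), 9.9 kcal/mol at B3LYP-D3(BJ)/6-31G(d), 14.4 kcal/mol at M06-2X/6-31G(d) and 14.8 kcal/mol at ωB97M-V/def2-TZVP. Take the shifts against the geometry's own level one at a time. To begin, going from B3LYP-D3(BJ)/def2-SVP to B3LYP/6-31G(d)//B3LYP-D3(BJ)/def2-SVP, in electronic energy in the gas phase, raises the barrier, counted from the separated molecules, by 6.0 kcal/mol. With the other variant of that functional, going from B3LYP-D3(BJ)/def2-SVP to B3LYP-D3(BJ)/6-31G(d)//B3LYP-D3(BJ)/def2-SVP, in electronic energy in the gas phase, lowers the barrier, counted from the separated molecules, by 1.9 kcal/mol. As the third case, going from B3LYP-D3(BJ)/def2-SVP to M06-2X/6-31G(d)//B3LYP-D3(BJ)/def2-SVP, in electronic energy in the gas phase, raises the barrier, counted from the separated molecules, by 2.7 kcal/mol.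

What does a surrounding medium do? For acetonitrile, going from the gas phase to a conductor-like polarizable continuum model of acetonitrile at B3LYP-D3(BJ)/def2-SVP, in electronic energy, raises the barrier, counted from the separated molecules, by 1.5 kcal/mol, and going from the gas phase to the SMD (solvation model based on density) continuum model of acetonitrile at B3LYP-D3(BJ)/def2-SVP, in electronic energy, raises the barrier, counted from the separated molecules, by 1.4 kcal/mol. For toluene, going from the gas phase to a conductor-like polarizable continuum model of toluene at B3LYP-D3(BJ)/def2-SVP, in electronic energy, moves the barrier, counted from the separated molecules, by 0.8 kcal/mol, which counts as about the same. Finally, going from the gas phase to the SMD (solvation model based on density) continuum model of toluene at B3LYP-D3(BJ)/def2-SVP, in electronic energy, raises the barrier, counted from the separated molecules, by 2.0 kcal/mol.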